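What happens, bond by bond, when a ring and an alkyne react as in `CCO[c:8]1nc[cH:1][n:4][n:5]1.CC(C)(F)[C:6]#[CH:7]>>CCO[c:8]1nc[cH:1][cH:7][c:6]1C(C)(C)F.[N:4]#[N:5]`?

Begin with the bonds: two have to form, C8-C6 and C1-C7, and two have to break, C8-N5 and N4-C1. Now read the two molecules, and take them slowly. `CCO[c:8]1nc[cH:1][n:4][n:5]1` is a six-membered ring. C8 carries the ethoxy group and is joined to N5; C1 carries a hydrogen and is joined to N4; N4 and N5 are joined to each other. In `[CH:7]#[C:6]C(C)(C)F`, C7 is the terminal carbon with its hydrogen, and C6 carries the carbon that bears the fluorine and the two methyl groups. As drawn, N4 and N5 leave the ring as `N#N`, and C6 and C7 take their places. The new six-membered ring of `CCO[c:8]1nc[cH:1][cH:7][c:6]1C(C)(C)F` has the fluorinated group on C6, next to the ethoxy group on C8.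

As drawn, from left to right, this step is a Diels-Alder reaction of a triazine or pyridazine with an alkyne in which dinitrogen leaves in the same kinetic step. From the saddle point the path followed at this level leads down to the aromatic ring and dinitrogen and passes the bicyclic adduct's geometry without stopping at a minimum.

Some things are still open, and we will take them one at a time. A word on the numbers comes next. Here the level is B3LYP-D3(BJ)/def2-SVP in the gas phase, energies are told in electronic energy and a barrier is measured from the complex of the two partners, save where something else is named. Bond orders are Wiberg bond orders in the IAO basis and charges are IAO charges.

Where does the transition state lie? The transition state lies at 17% of the stretch of the path in which the bonds change. Look at the two alkyne carbons, C6 and C7, and at the ring atoms C8 and C1: 17% of the way along the stretch of the path in which the bonds change, the electronic energy at B3LYP-D3(BJ)/def2-SVP in the gas phase lies 27.8 kcal/mol above the complex of the two partners; C8-C6 measures 2.35 Å (bond order 0.26), C1-C7 measures 2.00 Å (0.43), C8-N5 measures 1.39 Å (1.18), N4-C1 measures 1.39 Å (1.21). The climb to this saddle point comes out as a 27.8 kcal/mol barrier above the complex of the two partners, in electronic energy at B3LYP-D3(BJ)/def2-SVP in the gas phase. Beside it stands a 30.3 kcal/mol barrier above the complex of the two partners, in electronic energy at ωB97M-V/def2-TZVP//B3LYP-D3(BJ)/def2-SVP in the gas phase.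

How far have the bond changes come at that transition state? Judged by how far the bond changes have come at the transition state, 20% on average (under 40% early, over 60% late), the transition state is early; the per cent of the stretch says where it lies on the way, which is another measure. Which has come further there, C1-C7 or C8-N5? C1-C7 is further along than C8-N5 at the transition state. And C8-C6 against N4-C1? At the transition state, C8-C6 and N4-C1 are about equally far along.

The path runs in two stages through a single transition state, with no minimum between them. Do the bonds change together or one after the other? Along the path C1-C7 changes before N4-C1, and along the path C8-C6 changes before C8-N5. Along the path N4-C1 and C8-N5 change together. At what point of the stretch is each bond half changed? C1-C7 is half changed at 26% of the stretch of the path in which the bonds change, and C8-C6 is half changed at 36% of that stretch. Of the two bonds that break, N4-C1 is half changed at 68% of that stretch, and C8-N5 is half changed at 70% of that stretch.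

Now look at C8-N5 and N4-C1, the two bonds that have to break: 75% of the way along the stretch of the path in which the bonds change, the electronic energy at B3LYP-D3(BJ)/def2-SVP in the gas phase lies 20.9 kcal/mol below the complex of the two partners; C8-C6 measures 1.49 Å (bond order 1.05), C1-C7 measures 1.46 Å (1.13), C8-N5 measures 1.77 Å (0.56), N4-C1 measures 1.79 Å (0.57). The point at 75% of that stretch is not the path's end: its energy stands 72.5 kcal/mol above the minimum at the product end of the path. The calculation gives a reaction energy of -93.4 kcal/mol between the minima at the two ends of the path, in electronic energy at B3LYP-D3(BJ)/def2-SVP in the gas phase.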